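In `C[C:7]#[CH:5].FC(F)(F)c1cccc([S:2][OH:8])c1>>C/[CH:7]=[CH:5]/[S@:2](c1cccc(C(F)(F)F)c1)=[O:8]`, C7 of the alkyne carries a methyl group and C5 carries a hydrogen. In the sulfenic acid, S2 bears a benzene ring with a trifluoromethyl group meta to the sulfur, and it is bonded to O8, which holds H8. Two bonds form, C7-H8 and C5-S2, and one breaks, O8-H8. C7-C5, drawn as a triple bond in the alkyne, stands as a double bond in the product, and S2-O8 goes from a single to a double bond. In that product, C7 bears the methyl group and the former H8, while C5 bears its hydrogen and S2. As drawn, from left to right, this step is a syn addition of a sulfenic acid to an alkyne over five centres, giving the vinyl sulfoxide.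

How high is the barrier of this step, and from which starting point is it counted? How far does that number move when the same geometries are taken to other levels, and when a solvent surrounds them?

For the energies that follow, the setting, unless another is named: electronic energy, ωB97M-V/def2-TZVP//B3LYP-D3(BJ)/def2-SVP, the gas phase, with a barrier measured from the separated molecules. Measured in this way, the saddle point of the addition lies at a barrier of 17.1 kcal/mol above the separated molecules, in electronic energy at ωB97M-V/def2-TZVP//B3LYP-D3(BJ)/def2-SVP in the gas phase. A pair of molecules offers a second starting point, the complex that they form. From that minimum the step has a barrier of 24.8 kcal/mol above the complex of the two partners, in electronic energy at ωB97M-V/def2-TZVP//B3LYP-D3(BJ)/def2-SVP in the gas phase. The distance between the two starting points can also be stated on the level of the geometries themselves. Counted from the complex of the two partners the barrier in electronic energy at B3LYP-D3(BJ)/def2-SVP in the gas phase is 10.8 kcal/mol higher than counted from the separated molecules. The depth of the complex is no sharp number here: in a double-zeta basis close partners borrow each other's basis functions, and that lowers both the complex and the transition state by a few kcal/mol against the separated molecules.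

The next question concerns the level of theory, with the structures held fixed. On the geometries optimised at B3LYP-D3(BJ)/def2-SVP, the saddle point's and those of the minima on both sides, the barrier in electronic energy above the separated molecules in the gas phase comes to 11.7 kcal/mol at B3LYP-D3(BJ)/def2-SVP, 16.7 kcal/mol at B3LYP/6-31G(d), 12.7 kcal/mol at B3LYP-D3(BJ)/def2-TZVP, 17.1 kcal/mol at M06-2X/6-31G(d) and 17.1 kcal/mol at ωB97M-V/def2-TZVP. Two of these results can also be stated as shifts against the level on which the geometries were optimised. With B3LYP-D3(BJ)/def2-SVP as the reference, B3LYP/6-31G(d)//B3LYP-D3(BJ)/def2-SVP gives a barrier, counted from the separated molecules, that is 5.0 kcal/mol higher, in electronic energy in the gas phase. With B3LYP-D3(BJ)/def2-SVP as the reference, M06-2X/6-31G(d)//B3LYP-D3(BJ)/def2-SVP gives a barrier, counted from the separated molecules, that is 5.4 kcal/mol higher, in electronic energy in the gas phase.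

The medium comes last. Beside the gas phase stand two solvents, each treated with two continuum models. The barrier, counted from the separated molecules, rises by 3.4 kcal/mol on the way from the gas phase into a conductor-like polarizable continuum model of acetonitrile, at B3LYP-D3(BJ)/def2-SVP, in electronic energy, and the barrier, counted from the separated molecules, rises by 3.2 kcal/mol on the way from the gas phase into the SMD (solvation model based on density) continuum model of acetonitrile, at B3LYP-D3(BJ)/def2-SVP, in electronic energy. The barrier, counted from the separated molecules, rises by 2.0 kcal/mol on the way from the gas phase into a conductor-like polarizable continuum model of toluene, at B3LYP-D3(BJ)/def2-SVP, in electronic energy, and the barrier, counted from the separated molecules, rises by 1.7 kcal/mol on the way from the gas phase into the SMD (solvation model based on density) continuum model of toluene, at B3LYP-D3(BJ)/def2-SVP, in electronic energy.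

Where does the step lead, once the vinyl sulfoxide has formed? The path shows a reaction energy that comes to -11.8 kcal/mol between the minima at the two ends of the path, in electronic energy at B3LYP-D3(BJ)/def2-SVP in the gas phase. The addition has a reaction energy that comes to -19.8 kcal/mol between the minima at the two ends of the path, in electronic energy at ωB97M-V/def2-TZVP//B3LYP-D3(BJ)/def2-SVP in the gas phase.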